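Notes to self on `[H]/N=[C:5](\[C:6](C)=O)[C:2](C)=[CH2:7]>>C[C:6](=O)[CH2:7][C:2](C)=[C:5]=N`. What sits where, read off the drawing. C5 is the imine carbon: double bond to the nitrogen, which carries one hydrogen, and single bonds to C6 and C2. C6 is the carbonyl carbon of an acetyl group, with its oxygen and a methyl group. C2 carries a methyl group and a double bond to C7, a terminal methylene carbon. The reactant is `[H]/N=C(/C(=C)C)C(C)=O` and the product is `CC(=O)CC(C)=C=N`, one molecule on each side.

Which bonds have to change? C5-C6 breaks. C6-C7 forms. The acetyl group is on C5 in the reactant and on C7 in the product. In the drawings C2-C7 drops to a single bond. C5-C2 rises to a double bond, so in the product C5 has two cumulated double bonds, one to C2 and one to nitrogen. The reacting atoms C5, C6, C7 and C2 make a ring of four at the transition state.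

What would one guess from the structures alone? The forecaster pictured the acetyl carbon bridging the two ends of the three-carbon unit, and it reasoned that both partial bonds should be long and weak there. The forecaster argued that the reactant gives up its conjugation for a cumulated unit, so the product should lie above the reactant and the barrier should be large. The forecaster thought that in migrations of this kind the loosening of the old bond tends to run ahead of the making of the new one. It expected the breaking bond to be the longer of the two, and it expected that bond's order to have moved further from its reactant value.

Now the geometry of the saddle point. The calculation gives this comparison for the two partial bonds: C5-C6 at the transition state, 1.89 Å, is shorter than C6-C7, 1.95 Å. So the guess that the breaking bond would be the longer of the two does not hold. On the forming bond: the blind forecast of 2.15 Å for C6-C7 at the transition state is 0.20 Å longer than the calculated value. On the breaking bond: the forecast of 2.25 Å for C5-C6 is 0.36 Å longer than the calculated value.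

How far has each bond come? A definition is needed for that: by bond order is meant the Wiberg bond order in the IAO basis, by charge the IAO charge, at B3LYP-D3(BJ)/def2-SVP on the data set's geometries. The calculation gives C6-C7 with a bond order of 0.51 at the transition state and C5-C6 with a bond order of 0.48. As shares of the whole change: C6-C7 has made 52% of its change in bond order, and C5-C6 has made 49% of its change in bond order. On the two changing bonds: the blind forecast that C5-C6 would be further along than C6-C7 at the transition state does not hold: at the transition state, C6-C7 and C5-C6 are about equally far along. The calculation also gives a synchronicity of 0.97 at the transition state. The two bonds of the carbon frame show the same kind of picture, with C5-C2 with a bond order of 1.21 at the transition state and C2-C7 with a bond order of 1.24. On where the saddle point stands between the two sides: the transition state is central.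

Is charge separated between the migrating carbon and its two partners? The calculation gives a charge of 0.35 e on C6 at the transition state, next to a charge of 0.09 e on C5 and a charge of -0.38 e on C7.

Then the energies. The convention for them: what follows is electronic energy at B3LYP-D3/TZVP in the gas phase wherever nothing else is named, with each barrier counted from the reactant as the data set optimised it on its own. The saddle point and the energies, at B3LYP-D3/TZVP, come from the RGD1 data set, which assigned the saddle point to this reaction with a trained classifier and reports no path followed from it at a DFT level; ours, on the data set's geometries, are the bond orders and charges, at B3LYP-D3(BJ)/def2-SVP. How high is the barrier? The calculation gives a barrier of 70.2 kcal/mol in electronic energy at B3LYP-D3/TZVP in the gas phase (above the reactant as the data set optimised it on its own). On that height: the blind forecast of 37.0 kcal/mol for the barrier in electronic energy at B3LYP-D3/TZVP in the gas phase (above the reactant as the data set optimised it on its own) lies 33.2 kcal/mol under the calculated value. How do the two sides compare? The calculation gives a reaction energy in electronic energy at B3LYP-D3/TZVP in the gas phase (between the molecules of the two sides, each as the data set optimised it on its own) that comes to 4.3 kcal/mol. For the way back the calculation gives a reverse barrier in electronic energy at B3LYP-D3/TZVP in the gas phase (above the product as the data set optimised it on its own) that comes to 65.9 kcal/mol.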